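Which groups sit at the reacting atoms of `C[C@H:1](Oc1ccccc1)/[CH:4]=[CH:6]\[CH:8]=[CH2:2]>>C/[C:1](Oc1ccccc1)=[CH:4]\[CH:6]=[CH:8]/[CH3:2]`? C1 is a saturated carbon that bears a methyl group, a phenoxy group, the hydrogen H1 and the chain that starts at C4. Four different substituents meet there, so C1 is a stereocentre as drawn.

What lies along the chain? C4, C6 and C8 each carry one hydrogen and no other substituent. Double bonds join C4 to C6 and C8 to C2, with a single bond between C6 and C8, so the chain holds a diene. C2, at its end, is a methylene carbon with two hydrogens.

The step drawn here, read from left to right, is a [1,5]-sigmatropic hydrogen shift.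

Which bonds change, and between which atoms? H1-C1 breaks and H1-C2 forms, so H1 passes from one end of the five-carbon chain to the other. Along that chain, C1-C4 rises to a double bond, C4-C6 drops to a single bond, C6-C8 rises to a double bond, and C8-C2 drops to a single bond.

What stays as it was? The phenoxy group and the methyl group remain on C1, and the phenyl ring and the ether oxygen take part in none of these changes. Each chain carbon keeps its carbon neighbours.

What is new in the product `[CH3:2]/[CH:8]=[CH:6]\[CH:4]=[C:1](/C)Oc1ccccc1`? C1 has no hydrogen and is no longer a stereocentre: it is a doubly bonded carbon that bears the methyl and phenoxy groups. The new double bonds C1-C4 and C6-C8 make up a new diene, and C2 is now a methyl group that holds the former H1.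

Barriers from the reactant at its lowest located minimum, in electronic energy, in the gas phase, on geometries optimised at B3LYP-D3(BJ)/def2-SVP.

From M06-2X/def2-TZVP to ωB97M-V/def2-TZVP this step's barrier goes from 37.1 kcal/mol to 37.3 kcal/mol: by +0.2 kcal/mol. Among the 502 steps of its class computed alike the median move is +0.2 kcal/mol; between -0.4 kcal/mol and +1.0 kcal/mol lie eight of ten: this step lies inside that span. Between M06-2X/def2-TZVP and ωB97M-V/def2-TZVP the class's median move is small, +0.2 kcal/mol: on a next step of this class computed alike it is the allowance that counts: 0.8 kcal/mol around the barrier at M06-2X/def2-TZVP with the median added, as in eight of ten or more of these steps. Held against this step: the sum, 37.3 kcal/mol, lies 0.0 kcal/mol from the barrier at ωB97M-V/def2-TZVP, 37.3 kcal/mol: inside the allowance.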